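The question is which bonds change in the reaction `COC/[CH:9]=[CH:1]/[CH:8]=[CH2:6].N#C[C:4]#[CH:5]>>COC[C@@H:9]1[CH:1]=[CH:8][CH2:6][C:4](C#N)=[CH:5]1`, what sits at the reacting atoms, and what barrier the calculation gives for this step. Two new bonds have to be made, C6-C4 and C9-C5. As drawn, from left to right, this step is a Diels-Alder reaction with an alkyne as the dienophile. The diene `[CH2:6]=[CH:8]/[CH:1]=[CH:9]/COC` is an open chain of four carbons, C9, C1, C8 and C6, with its double bonds at C1-C9 and C6-C8, joined through C8-C1. Its end C6 is a methylene carbon, and its other end C9 carries a hydrogen and a methoxymethyl group. The alkyne `[CH:5]#[C:4]C#N` has its triple bond between C4 and C5; C4 carries the cyano group and C5 a hydrogen. In the same step, C1-C9 and C6-C8 each drop to a single bond, C8-C1 rises to a double bond, and C4-C5 drops to a double bond. The product `COC[C@@H:9]1[CH:1]=[CH:8][CH2:6][C:4](C#N)=[CH:5]1` has a new six-membered carbon ring: C6 is now a ring methylene, C4 a ring alkene carbon with the cyano group, and C9 a stereocentre with the methoxymethyl group and a hydrogen. Geometries from B3LYP-D3(BJ)/def2-SVP; on them electronic energies in the gas phase, barriers from the separated molecules. This step's barrier reads 19.9 kcal/mol at B3LYP/def2-SVP and 11.9 kcal/mol at B3LYP-D3(BJ)/def2-SVP, a move by -8.0 kcal/mol. In its class the 377 steps computed alike have a median move of -9.7 kcal/mol; eight of ten moves range from -11.3 kcal/mol to -8.0 kcal/mol: this step lies at the upper edge of that span. For a next step of this class computed alike, add the class's median to its barrier at B3LYP/def2-SVP and allow 1.7 kcal/mol either way for the barrier at B3LYP-D3(BJ)/def2-SVP: it held in eight of ten or more of these steps. The bare distance between this step's two barriers is 8.0 kcal/mol; counting the median in, the sum is 10.2 kcal/mol, the distance 1.7 kcal/mol: within the allowance. This step does not belong to the 377 steps counted.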